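`CC(C)(C)[C:7](=O)[O:4]/[C:3](C)=[CH:6]\[C:2](C(F)(F)F)=[O:1]`

How high is the barrier when the carbonyl carbon C7 of `C/[C:3](=[CH:6]/[C:2](=[O:1])C(F)(F)F)[O:4][C:7](=O)C(C)(C)C` passes from one oxygen to the other, and how much does that number depend on the level of theory?

Start with the bonds that are made and broken. O1-C7 forms and O4-C7 breaks, so C7, with its tert-butyl group, changes partners from O4 to O1. The chain between the two oxygens has to answer. C2-C6 rises to a double bond, and C3-O4 rises to a double bond as well. O1-C2 drops to a single bond, and C6-C3 drops to a single bond. The result is `C[C:3](=[O:4])/[CH:6]=[C:2](\[O:1][C:7](=O)C(C)(C)C)C(F)(F)F`. Each side holds one ester group, one ketone carbonyl and one carbon-carbon double bond. What differs is the end that carries each group: in the product the trifluoromethyl carbon C2 holds the ester oxygen, and the methyl-bearing carbon C3 is the ketone carbon.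

The saddle point and the minima on both sides were optimised at B3LYP-D3(BJ)/def2-SVP, and every other level here is a single point on those geometries. That leaves three open questions. How high does the saddle point stand above the reactant? How do the two sides compare in energy? And how far do these numbers differ from level to level?

Energies are given in electronic energy at B3LYP-D3(BJ)/def2-SVP in the gas phase, unless something else is named, and a barrier is counted from the reactant at its lowest located minimum. For the step itself, the calculation gives a barrier of 12.2 kcal/mol in electronic energy above the reactant at its lowest located minimum at B3LYP-D3(BJ)/def2-SVP in the gas phase. Between the two sides stands a reaction energy in electronic energy between the separate, relaxed molecules of the two sides at B3LYP-D3(BJ)/def2-SVP in the gas phase that comes to -0.1 kcal/mol.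

Now take the basis set, with the functional kept. This single point yields a barrier of 12.2 kcal/mol in electronic energy above the reactant at its lowest located minimum at B3LYP-D3(BJ)/def2-TZVP//B3LYP-D3(BJ)/def2-SVP in the gas phase. For the two sides it returns a reaction energy in electronic energy between the separate, relaxed molecules of the two sides at B3LYP-D3(BJ)/def2-TZVP//B3LYP-D3(BJ)/def2-SVP in the gas phase that comes to 0.4 kcal/mol. In electronic energy in the gas phase, the change from B3LYP-D3(BJ)/def2-SVP to B3LYP-D3(BJ)/def2-TZVP//B3LYP-D3(BJ)/def2-SVP moves the barrier, counted from the reactant at its lowest located minimum, by 0.0 kcal/mol, which counts as about the same.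

Then take one functional after another, with that basis set kept. The first of them yields a barrier of 12.9 kcal/mol in electronic energy above the reactant at its lowest located minimum at PBE0-D3(BJ)/def2-TZVP//B3LYP-D3(BJ)/def2-SVP in the gas phase. Its figure for the two sides is a reaction energy in electronic energy between the separate, relaxed molecules of the two sides at PBE0-D3(BJ)/def2-TZVP//B3LYP-D3(BJ)/def2-SVP in the gas phase that comes to 0.3 kcal/mol. In electronic energy in the gas phase, the change from B3LYP-D3(BJ)/def2-SVP to PBE0-D3(BJ)/def2-TZVP//B3LYP-D3(BJ)/def2-SVP moves the barrier, counted from the reactant at its lowest located minimum, by 0.6 kcal/mol, which counts as about the same.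

The second single point returns a barrier of 16.9 kcal/mol in electronic energy above the reactant at its lowest located minimum at M06-2X/def2-TZVP//B3LYP-D3(BJ)/def2-SVP in the gas phase. Beside it stands a reaction energy in electronic energy between the separate, relaxed molecules of the two sides at M06-2X/def2-TZVP//B3LYP-D3(BJ)/def2-SVP in the gas phase that comes to -0.2 kcal/mol. In electronic energy in the gas phase, the change from B3LYP-D3(BJ)/def2-SVP to M06-2X/def2-TZVP//B3LYP-D3(BJ)/def2-SVP raises the barrier, counted from the reactant at its lowest located minimum, by 4.6 kcal/mol.

The third comes out with a barrier of 14.6 kcal/mol in electronic energy above the reactant at its lowest located minimum at ωB97M-V/def2-TZVP//B3LYP-D3(BJ)/def2-SVP in the gas phase. For the two sides the calculation has a reaction energy in electronic energy between the separate, relaxed molecules of the two sides at ωB97M-V/def2-TZVP//B3LYP-D3(BJ)/def2-SVP in the gas phase that comes to -0.4 kcal/mol. In electronic energy in the gas phase, the change from B3LYP-D3(BJ)/def2-SVP to ωB97M-V/def2-TZVP//B3LYP-D3(BJ)/def2-SVP raises the barrier, counted from the reactant at its lowest located minimum, by 2.4 kcal/mol.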